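Which bonds have to be made and broken in `C[c:8]1o[c:5](N)[cH:9][c:2]1C>>C[C:8]12O[C:5]1(N)[CH:9]=[C:2]2C`?

The class of this step gathers steps that start from one molecule, drawn from a public data set and recomputed alike, in each of which, as here, a carbon-carbon bond forms, an aromatic carbon-carbon bond becomes a double bond, two aromatic carbon-carbon bonds become single bonds and two aromatic carbon-oxygen bonds become single bonds. The sorting looks at the changing bonds and at which of them share an atom, at nothing beyond in the molecule; the members hold up to 10 non-hydrogen atoms.

What is the starting molecule? It is a furan, a five-membered ring of one oxygen and four carbons. C8 and C5 are the two ring carbons bonded to that oxygen. C8 carries a methyl group, C5 an amino group. C2, next to C8, carries a second methyl group, and C9, between C2 and C5, carries the one ring hydrogen.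

Which bond is new? C5-C8 forms across the ring, joining the two carbons that flank the oxygen, and no bond breaks.

How do the ring bonds change? C5-C9 drops to a single bond, C8-C2 drops to a single bond, and C2-C9 rises to a double bond.

What does the product look like? The new bond is shared by two rings: a three-membered ring of C5, C8 and the oxygen, and a four-membered ring of C5, C9, C2 and C8. C5 and C8 are now saturated carbons, each bonded to four non-hydrogen atoms: C5 to the oxygen, the amino nitrogen, C8 and C9; C8 to the oxygen, its methyl carbon, C5 and C2.

Electronic energies in the gas phase, barriers from the minimum at the reactant end of the path; both levels on geometries from B3LYP-D3(BJ)/def2-SVP.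

At B3LYP-D3(BJ)/def2-SVP this step's barrier is 88.1 kcal/mol, at ωB97M-V/def2-TZVP 86.2 kcal/mol: a move by -1.9 kcal/mol. Among the 61 steps of its class computed alike the median move is -2.3 kcal/mol; between -3.2 kcal/mol and -1.2 kcal/mol lie eight of ten: this step lies inside that span. The barrier at B3LYP-D3(BJ)/def2-SVP with the class's median added came within 1.1 kcal/mol of the barrier at ωB97M-V/def2-TZVP in eight of ten or more of these steps: allow for as much on a next step of the class. Left as it stands, this step's 88.1 kcal/mol at B3LYP-D3(BJ)/def2-SVP lies 1.9 kcal/mol from its barrier at ωB97M-V/def2-TZVP; with the median added the sum reads 85.8 kcal/mol and misses by 0.4 kcal/mol: within the allowance. This step is itself among the 61 steps counted.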